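Student: When these two molecules join into a bicyclic product, where on the path does the top of the climb sit, and what do the two new bonds look like there?

Tutor: Let us begin at the reactant end, with both molecules still as drawn. One partner is `Cl[C:3]#[N+:4][O-:1]`, a chain of three reacting atoms. C3 carries the chlorine and is triply bonded to N4, N4 has a formal positive charge, and O1 at the end of the chain has a formal negative charge. The other partner is `O=C1C=CC(=O)[CH:7]=[C:9]1F`, a six-membered ring with two carbonyl groups and two ring double bonds. One of these double bonds joins C7, which bears a hydrogen, to C9, which bears the fluorine. The product is `O=C1C=CC(=O)[C@H:7]2[O:1][N:4]=[C:3](Cl)[C@@:9]12F`.

Set the drawings side by side and read off what has to happen. C3-C9 forms and O1-C7 forms, so two new bonds tie the ends of the chain to the two carbons of the fluorinated double bond. C9-C7 drops to a single bond. The triple bond between C3 and N4 is drawn as a double bond in the product. The reacting atoms O1, N4, C3, C9 and C7 make up a ring of five atoms at the transition state. In the drawn product the new ring shares two carbons with the ring that holds the carbonyl groups.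

That leaves open questions. Does the path have an intermediate? Where does the transition state lie? How long are the two new bonds at the top of the climb, and how high is that top?

Two conventions are needed to follow the path. On bonding, charges are IAO charges and bond orders are Wiberg bond orders in the IAO basis. On energies, unless something else is named, an energy here is an electronic energy at B3LYP-D3(BJ)/def2-SVP in the gas phase, and a barrier is counted from the complex of the two partners.

On the question of an intermediate, the path runs in one stage. As for the place of the saddle point, the transition state lies at 33% of the stretch of the path in which the bonds change, and judged by how far the bond changes have come, the transition state is early.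

Now look at the molecule at that very place. Keep your eye on the two gaps, the one between C3 and C9 and the one between O1 and C7, and on the bond orders that go with them. According to the calculation, 33% into the stretch of the path in which the bonds change, the electronic energy at B3LYP-D3(BJ)/def2-SVP in the gas phase stands at 12.8 kcal/mol above the complex of the two partners; C3-C9 is 2.18 Å long (bond order 0.29), O1-C7 is 2.29 Å long (0.23).

Each new bond also has a midpoint of its own on the path. For the carbon-carbon bond, C3-C9 is half changed at 47% of the stretch of the path in which the bonds change; for the carbon-oxygen bond, O1-C7 is half changed at 56% of that stretch.

Next, move on toward the product end and look at the same two distances again, and at where the energy stands relative to the complex. In the computed path, 77% into the stretch of the path in which the bonds change, the electronic energy at B3LYP-D3(BJ)/def2-SVP in the gas phase stands at 8.9 kcal/mol below the complex of the two partners; C3-C9 is 1.66 Å long (bond order 0.83), O1-C7 is 1.89 Å long (0.65).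

What remains is the height of the climb itself. The geometry's own level yields a barrier of 12.8 kcal/mol in electronic energy above the complex of the two partners at B3LYP-D3(BJ)/def2-SVP in the gas phase. A single-point energy on the same structures gives a barrier of 15.7 kcal/mol in electronic energy above the complex of the two partners at ωB97M-V/def2-TZVP//B3LYP-D3(BJ)/def2-SVP in the gas phase.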